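The reactant `CC(=O)[C@H:1]1[C:4](=O)[O:9][C:2]1=C(C)C` is a four-membered lactone. C1 carries an acetyl group and one hydrogen. C4 is the ring carbonyl carbon and is bonded to the ring oxygen O9. O9 is joined to C2, and C2 carries an exocyclic double bond to a carbon with two methyl groups. Read as drawn, the step is `CC(=O)[C@H:1]1[C:4](=O)[O:9][C:2]1=C(C)C>>CC(=O)[CH:1]=[C:4]=O.CC(C)=[C:2]=[O:9]`. The step drawn here, read from left to right, is a [2+2] cycloreversion of a 4-alkylidene beta-lactone to two ketenes. C1-C2 and C4-O9 break. C1-C4 rises to a double bond, and O9-C2 rises to a double bond. The fragment `CC(=O)C=C=O` keeps the acetyl group, and `CC(C)=C=O` keeps the two methyl groups.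

The forecaster expected the four-membered ring to give back energy on opening. Two ring bonds traded for two cumulated double bonds should cost energy. The acetyl group should help by conjugating with the new double bond of its ketene, and the two methyl groups should stabilize the other ketene somewhat. The forecaster concluded that the products would lie above the reactant. The forecaster pictured a single asynchronous step with partial charge separation, and it expected the barrier to lie above the products.

Barriers are counted from the reactant at its lowest located minimum; unless something else is named they are given in electronic energy, in the gas phase, at ωB97M-V/def2-TZVP//B3LYP-D3(BJ)/def2-SVP. The calculation gives a 53.1 kcal/mol barrier in electronic energy above the reactant at its lowest located minimum at ωB97M-V/def2-TZVP//B3LYP-D3(BJ)/def2-SVP in the gas phase. The blind forecast of 35.0 kcal/mol for the barrier in electronic energy above the reactant at its lowest located minimum at ωB97M-V/def2-TZVP//B3LYP-D3(BJ)/def2-SVP in the gas phase came out 18.1 kcal/mol too low.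

The same saddle point can be quoted in other kinds of energy. The next kind brings a 49.9 kcal/mol barrier in electronic energy with zero-point energy above the reactant at its lowest located minimum at ωB97M-V/def2-TZVP//B3LYP-D3(BJ)/def2-SVP in the gas phase. For the geometry's own level, going from electronic energy to electronic energy with zero-point energy at B3LYP-D3(BJ)/def2-SVP in the gas phase lowers the barrier, counted from the reactant at its lowest located minimum, by 3.2 kcal/mol. Enthalpy comes next, with a 50.4 kcal/mol barrier in enthalpy above the reactant at its lowest located minimum at ωB97M-V/def2-TZVP//B3LYP-D3(BJ)/def2-SVP in the gas phase. The matching shift reads as follows in one clause: going from electronic energy to enthalpy at B3LYP-D3(BJ)/def2-SVP in the gas phase lowers the barrier, counted from the reactant at its lowest located minimum, by 2.7 kcal/mol. Free energy then appears as a 49.4 kcal/mol barrier in free energy (harmonic, 1 atm) above the reactant at its lowest located minimum at ωB97M-V/def2-TZVP//B3LYP-D3(BJ)/def2-SVP in the gas phase. Going from electronic energy to free energy (harmonic, 1 atm) at B3LYP-D3(BJ)/def2-SVP in the gas phase lowers the barrier, counted from the reactant at its lowest located minimum, by 3.7 kcal/mol. The treatment of low modes brings a 49.4 kcal/mol barrier in free energy (low modes after Grimme, 1 atm) above the reactant at its lowest located minimum at ωB97M-V/def2-TZVP//B3LYP-D3(BJ)/def2-SVP in the gas phase. The standard state of a free energy names the pressure or concentration at which each species is taken, and for a dissolved species that reference is a fixed molar concentration. Moving the standard state gives a 49.4 kcal/mol barrier in free energy (harmonic, 1 M) above the reactant at its lowest located minimum at ωB97M-V/def2-TZVP//B3LYP-D3(BJ)/def2-SVP in the gas phase. With the low-mode treatment at that state stands a 49.4 kcal/mol barrier in free energy (low modes after Grimme, 1 M) above the reactant at its lowest located minimum at ωB97M-V/def2-TZVP//B3LYP-D3(BJ)/def2-SVP in the gas phase.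

The geometries can also be kept while the level changes. Across these levels, the barrier in electronic energy above the reactant at its lowest located minimum in the gas phase, always with the saddle point and the minima on both sides as optimised at B3LYP-D3(BJ)/def2-SVP, comes to 49.0 kcal/mol at B3LYP-D3(BJ)/def2-SVP, 51.3 kcal/mol at B3LYP/6-31G(d), 45.7 kcal/mol at B3LYP-D3(BJ)/def2-TZVP, 51.0 kcal/mol at PBE0-D3(BJ)/def2-TZVP and 53.1 kcal/mol at ωB97M-V/def2-TZVP. A first comparison concerns the method: in electronic energy in the gas phase, the change from B3LYP-D3(BJ)/def2-SVP to B3LYP/6-31G(d)//B3LYP-D3(BJ)/def2-SVP raises the barrier, counted from the reactant at its lowest located minimum, by 2.3 kcal/mol. A second comparison concerns the basis: in electronic energy in the gas phase, the change from B3LYP-D3(BJ)/def2-SVP to B3LYP-D3(BJ)/def2-TZVP//B3LYP-D3(BJ)/def2-SVP lowers the barrier, counted from the reactant at its lowest located minimum, by 3.3 kcal/mol. A third concerns the functional: in electronic energy in the gas phase, the change from B3LYP-D3(BJ)/def2-SVP to PBE0-D3(BJ)/def2-TZVP//B3LYP-D3(BJ)/def2-SVP raises the barrier, counted from the reactant at its lowest located minimum, by 2.0 kcal/mol.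

The step leads to the two ketenes. The path ends with a reaction energy of 19.0 kcal/mol in electronic energy between the minima at the two ends of the path at B3LYP-D3(BJ)/def2-SVP in the gas phase. It also has a reaction energy of 22.1 kcal/mol in electronic energy between the minima at the two ends of the path at ωB97M-V/def2-TZVP//B3LYP-D3(BJ)/def2-SVP in the gas phase. The step carries a reaction energy of 26.3 kcal/mol in electronic energy between the separate, relaxed molecules of the two sides at ωB97M-V/def2-TZVP//B3LYP-D3(BJ)/def2-SVP in the gas phase. The blind forecast of 20.0 kcal/mol for the reaction energy in electronic energy between the separate, relaxed molecules of the two sides at ωB97M-V/def2-TZVP//B3LYP-D3(BJ)/def2-SVP in the gas phase came out 6.3 kcal/mol too low.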